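`C[C:6](=[O:9])[N-:5][N+:4]#[C:1]c1ccoc1`

Bonds to make and break, C1-O9 among them, read straight off this drawing: `C[C:6](=[O:9])[N-:5][N+:4]#[C:1]c1ccoc1>>C[c:6]1[o:9][c:1](-c2ccoc2)[n:4][n:5]1`. As drawn, from left to right, this step is a ring closure of an N-acyl nitrile imine to a 1,3,4-oxadiazole. C1-O9 forms, and it is the one new bond on the product side; no link between two atoms is gone. The reactant `C[C:6](=[O:9])[N-:5][N+:4]#[C:1]c1ccoc1` is an open chain with formal charges on two neighbouring atoms: minus on N5, plus on N4. N4 is triple-bonded to C1, and N5 is singly bonded to C6. C6 is the carbonyl carbon of an acetyl group, double-bonded to O9 and carrying a methyl group. C1 carries a furan ring, joined through a ring carbon that has no bond to the ring oxygen. The product `C[c:6]1[n:5][n:4][c:1](-c2ccoc2)[o:9]1` is a neutral oxadiazole, a five-membered ring of two carbons, two nitrogens and one oxygen. Its ring atoms run O9, C1, N4, N5, C6, and then O9 again. In the Kekulé drawing of that ring, C1-N4 is a double bond where the reactant has a triple bond, C6-O9 drops to a single bond, and N5-C6 rises to a double bond. Both formal charges are gone. Reaction energies are differences between the reactant and the product, each at its lowest located minimum; both levels are run on one set of geometries, from B3LYP-D3(BJ)/def2-SVP; all energies are electronic energies in the gas phase. At M06-2X/def2-TZVP this step's reaction energy is -39.1 kcal/mol; at ωB97M-V/def2-TZVP it is -42.6 kcal/mol: a shift of -3.5 kcal/mol. Among the 134 steps counted for this class, the median shift is -3.3 kcal/mol and eight of ten fall between -3.6 kcal/mol and -3.1 kcal/mol; this step, one of those counted, lies inside that span. For a further step in this class, its reaction energy at M06-2X/def2-TZVP less 3.3 kcal/mol stands for the one at ωB97M-V/def2-TZVP; the margin is 0.3 kcal/mol, as far as that span reaches from the median; that margin is on the change of level alone. Applied to this step, the rule turns -39.1 kcal/mol into -42.4 kcal/mol (less 3.3 kcal/mol), where ωB97M-V/def2-TZVP gives -42.6 kcal/mol, a gap of 0.2 kcal/mol, inside the margin.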